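`C[C@@H:7]([C:8]#N)[C@@H:5](C)[C:6](N)=O`

Notes to self on this fragmentation. The ring where everything changes has four atoms: C5, C6, C8 and C7. In the reactant `C[C@@H:7]([C:8]#N)[C@@H:5](C)[C:6](N)=O` three of its edges are drawn bonds. C5 is bonded to C6, the carbon of the primary amide group. C5 is bonded to C7. C7 is bonded to C8, the carbon of the cyano group. C6 and C8 have no bond between them. C5 and C7 each also bear a methyl group and a hydrogen.

The products are `C/[CH:7]=[CH:5]/C` and `N#[C:8][C:6](N)=O`. Reading across the two drawings: C5-C6 breaks, C7-C8 breaks, and C6-C8 forms, so the amide carbon and the nitrile carbon sit in one molecule. C5-C7 rises to a double bond in the alkene. In the other direction this is an alkene taking up the two ends of a carbon-carbon single bond.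

Questions to keep in view. How stretched are the two breaking bonds at the saddle point, and are they stretched alike? How close have C6 and C8 come? Which of the three bonds has made the greatest share of its change? And how high is the barrier for a four-membered arrangement like this?

Bond orders (Wiberg, IAO basis) and IAO charges are ours, at B3LYP-D3(BJ)/def2-SVP on the geometries of the RGD1 data set. The saddle point and the energies are that set's own: electronic energies at B3LYP-D3/TZVP in the gas phase, each side as the set optimised it, each molecule on its own. The set assigned the saddle point to this reaction with a trained classifier, and it reports no path followed from it at a DFT level.

Geometry of the ring comes next. The optimised saddle point has C6-C8 at 1.89 Å and C5-C6 at 1.75 Å and C7-C8 at 2.22 Å at the transition state. The two breaking bonds are worth setting side by side in bond order as well: the bond order of C5-C6 at the transition state, 0.63, is larger than that of C7-C8, 0.21. On the side of the cyano group, C7-C8 has made 79% of its change in bond order at the transition state, while on the amide side C5-C6 has made 33% of its change in bond order. For the new bond, C6-C8 has made 52% of its change in bond order. Ranking the new bond against the amide-side break: at the transition state, C6-C8 is further along than C5-C6. Against the cyano-side break: at the transition state, C6-C8 is less advanced than C7-C8. How even is that overall? The calculation gives a synchronicity of 0.77 at the transition state.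

What about the alkene bond? It shows a C5-C7 bond order of 1.22 at the transition state.

Does the saddle point look like reactant or product? As a mean, on average the three forming and breaking bonds stand at 55% of their change in bond order at the transition state, and the transition state is central.

Now the energies. The computed climb is a barrier of 98.6 kcal/mol above the reactant. Comparing the two sides gives a reaction energy that comes to 29.6 kcal/mol. For the way back, alkene plus the cyano amide, there is a reverse barrier of 69.0 kcal/mol above the separate products.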